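`N#C[C:1]1=[C:8](C#N)[C@@:10]2(C3OCCO3)[CH:2]=[CH:6][C@@H:7]1[CH2:9][CH2:4]2`

Which groups sit on the reacting atoms? A cyano group stands on each of C1 and C8, a dioxolane ring stands on C10, and a hydrogen stands on C7. The step as drawn is `N#C[C:1]1=[C:8](C#N)[C@@:10]2(C3OCCO3)[CH:2]=[CH:6][C@@H:7]1[CH2:9][CH2:4]2>>N#C[c:1]1[c:8](C#N)[c:10](C2OCCO2)[cH:2][cH:6][cH:7]1.[CH2:9]=[CH2:4]`.

The step drawn here, read from left to right, is a retro-Diels-Alder loss of an alkene from a bicyclooctadiene to an arene.

What is the molecule on the left? It is one bicyclic molecule with C10 and C7 as its two bridgeheads. Three two-carbon bridges join them: C8-C1, drawn double; C6-C2, drawn double; and C9-C4, drawn single, with two hydrogens on each of its carbons.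

What stands on the right? There are two molecules. One is ethene, made of C9 and C4. The other has a six-membered carbon ring, a benzene ring, whose three neighbouring substituents are two cyano groups and the dioxolane ring. Each of its remaining three ring carbons carries a hydrogen.

Which bonds are gone? Two bonds break, C10-C4 and C7-C9, and these are the two links that tie the C9-C4 bridge to the bridgeheads.

Which bonds are new? No bond joins two atoms that stood apart on the left. C9-C4 rises to a double bond. C10-C8, C10-C2, C1-C7 and C7-C6, all drawn single on the left, gain double-bond character as bonds of the arene ring. C8-C1 and C6-C2 become bonds of that ring as well.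

Each reaction energy is the difference between the separate, relaxed molecules of the two sides: what the product side has, less what the reactant side has; in this class one molecule becomes two; energies, geometries and harmonic frequencies alike come from B3LYP-D3(BJ)/def2-SVP, gas phase; each species counts as an ideal gas at 1 atm, 298.15 K. In electronic energy the reaction energy is 5.4 kcal/mol, in free energy -11.4 kcal/mol: this step's correction comes to -16.8 kcal/mol. One molecule ends as two, so vibration has turned into free motion: the entropy term alone comes to -13.8 kcal/mol; zero-point energy and thermal enthalpy make up the other -3.0 kcal/mol of the correction. Taking every class together, over 8,144 computed steps in which one molecule becomes two, none larger than 24 non-hydrogen atoms, the median correction is -15.1 kcal/mol, four in five from -17.1 kcal/mol to -13.3 kcal/mol; for a similar step of a class not counted here: take 15.1 kcal/mol off its electronic reaction energy; margin 2.0 kcal/mol. The margin is too narrow for some kinds of splitting, though, which take off about 18 kcal/mol. Set apart as this class, 149 counted steps show a median correction of -16.5 kcal/mol, with -17.0 kcal/mol to -15.8 kcal/mol for four in five; this step lies inside that range. With the class known, take 16.5 kcal/mol off a further step's electronic reaction energy to get the one in free energy, with a margin of 0.7 kcal/mol, that range's farthest reach from its median; such a margin covers the correction alone and says nothing of how accurate either reaction energy is. On this step, by the count of molecules alone, 5.4 kcal/mol less 15.1 kcal/mol gives -9.7 kcal/mol, 1.7 kcal/mol from the computed -11.4 kcal/mol: inside the count's margin of 2.0 kcal/mol. The class's rule on this step: 5.4 kcal/mol less 16.5 kcal/mol gives -11.1 kcal/mol, 0.3 kcal/mol from the computed -11.4 kcal/mol, inside the class's margin of 0.7 kcal/mol; of the two the class's rule lands nearer.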